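`c1c[c:7]([Cl:9])[c:1]([cH:8]c1)-[c:4]1[n:6]c2ccc(Br)c(C)n2[c:2]1[NH:3]C1CCCCC1`

A: The part that moves is the bond C1-C4, in `c1c[c:7]([Cl:9])[c:1]([cH:8]c1)-[c:4]1[n:6]c2ccc(Br)c(C)n2[c:2]1[NH:3]C1CCCCC1`.

B: What does that bond join?

A: C1 sits in a benzene ring. C4 sits in an imidazole ring, fused to a pyridine ring through a bridgehead nitrogen. The pyridine ring holds a methyl group on the carbon beside that bridgehead nitrogen and a bromine atom on the next carbon along. The nitrogen on C2 holds a cyclohexyl ring and the hydrogen H3.

B: Which atoms flank the axis?

A: Of the four atoms beside the axis, C2 bears a nitrogen substituent, N6 is bare, C7 bears a chlorine and C8 bears a hydrogen.

B: And what kind of motion is this?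

A: What happens here is a rotation around the bond that joins two aromatic rings, through the plane.

B: Where do the figures for that motion come from?

A: Both geometries and energies rest on a neural network potential, OrbMol v2.

B: The drawing leaves several things open, then. Which way round does the benzene ring pass, with its chlorine edge on the side of N6 or of C2? How far do the ring planes swing?

A: At the transition state C7 faces N6 and C8 faces C2. The angle between the two ring planes goes from about 50° in the first minimum to 4° at the saddle point and to about 65° in the second minimum. The torsion C7-C1-C4-C2 measures -175° in the transition structure.

B: How tight do the contacts get on each side during that passage?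

A: Where C7 passes N6, Cl9···N6 closes to 2.88 Å in the transition structure. At the saddle point, where C8 meets C2, H8···H3 is down to 1.88 Å.

B: Does the axis itself stretch, or does it lean?

A: C1-C4 is 1.47 Å in the first minimum, 1.48 Å at the transition state and 1.48 Å in the second minimum. At the saddle point the angle C1-C4-C2 comes to 129°; it is 128° in the first minimum and 125° in the second minimum.

B: How tall is the barrier?

A: Values are gas-phase electronic energy, measured from the starting minimum, where nothing else is named. The passage takes a climb of 10.8 kcal/mol in electronic energy to the saddle point and carries a barrier of 11.7 kcal/mol in free energy at 298 K, Grimme's treatment of low modes. A single initial conformer lies behind the barrier. 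

B: Where does the step finish, compared with where it began?

A: The step ends 1.7 kcal/mol above its start in electronic energy. The free energy of the step at 298 K comes to 1.6 kcal/mol.

B: And starting from the far side?

A: That takes 9.1 kcal/mol in electronic energy for the reverse step.

B: What level of theory stands behind these energies?

A: The potential approximates ωB97M-V in def2-TZVPD.

B: Does all this cover the other way round, with the chlorine edge going past the amine side?

A: Only this passage was computed, not the one that brings C7 past C2.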